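`CC(=O)c1ccc(/[C:7](=[N:4]\C)[N:6]=[N+:3]=[N-:8])cc1`

One bond has to be made, N4-N8, and none is drawn as broken: the nitrogen N4, which bears a methyl group, joins N8, the terminal atom of a chain of three nitrogens. In the same step C7-N6 gains double-bond character and N4-C7 drops to a single bond. The reactant, `C/[N:4]=[C:7](/[N:6]=[N+:3]=[N-:8])c1ccc(C(C)=O)cc1`, is a single molecule, and the reaction takes place within it. Its carbon C7 has three neighbours: a carbon of a benzene ring, the doubly bonded N4, and the singly bonded N6. N4 carries the methyl group as its one substituent besides C7. From N6 the chain runs on through N3 to N8, drawn with double bonds along its length, a formal positive charge on N3 and a formal negative charge on N8. The benzene ring carries an acetyl group para to the point where C7 is attached, and neither the ring nor the acetyl group has a bond among those that change.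

The product, `CC(=O)c1ccc(-[c:7]2[n:6][n:3][n:8][n:4]2C)cc1`, is an isomer of the reactant and contains a five-membered ring of one carbon and four nitrogens. As drawn, it carries no formal charges. Read round the ring, the atoms run C7, N4, N8, N3, N6 and back to C7, so the chain of three nitrogens and the carbon and nitrogen of the former double bond now make up one ring. The methyl group stays on N4, which is now a ring nitrogen between C7 and N8. The benzene ring stays on C7, the one ring carbon, which stands between N4 and N6, and the acetyl group remains para on that benzene ring.

As drawn, this reaction is an azide-tetrazole ring closure; a card of that class is counted over 34 such reactions that we have computed ourselves, each with a path that joins its two ends; all of them start from an N-methylimidoyl azide. Energies are electronic energies at ωB97M-V/def2-TZVP//B3LYP-D3(BJ)/def2-SVP in the gas phase; a barrier counts from the minimum at the reactant end of the path. On the card the middle eight tenths of the barriers run from 13.6 kcal/mol to 14.0 kcal/mol, around a median of 13.8 kcal/mol. The card's test on itself: each member is left out in turn and given the median of the others; the mean absolute error is 0.2 kcal/mol, and 100% of the estimates lie within two kcal/mol. For this reaction the estimate, the median of the other members, is 13.8 kcal/mol. The barrier from the calculation itself is 13.8 kcal/mol. That lies inside the span of the card's middle eight tenths. The estimate came out exactly right, to the tenth; the card's mean error is 0.2 kcal/mol. At the saddle point, N4-N8 measures 2.18 Å to 2.20 Å in eight of ten of the card's reactions, 2.19 Å by the card's estimate and 2.20 Å in the calculation. As judged by how far its bonds have changed, the saddle point is early.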